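`C/[CH:5]=[N+:4](/C)[O-:2].C[C:1](C1OCCO1)=[CH2:9]`

C5-C9 and O2-C1 are the two bonds to be made in `C/[CH:5]=[N+:4](/C)[O-:2].C[C:1](C1OCCO1)=[CH2:9]>>C[C@H:5]1[N:4](C)[O:2][C@@:1](C)(C2OCCO2)[CH2:9]1`. Nothing is drawn as broken outright, yet C5-N4 drops to a single bond and C9-C1 drops to a single bond.

As drawn, from left to right, this step is a 1,3-dipolar cycloaddition of a nitrone to an alkene.

Take the partners one at a time. In `C/[CH:5]=[N+:4](/C)[O-:2]` the atom C5 carries a methyl group and a hydrogen and is doubly bonded to N4. N4 bears the formal positive charge and a methyl group of its own, and O2, singly bonded to N4, bears the formal negative charge. In `C[C:1](C1OCCO1)=[CH2:9]` the double bond joins C1 to C9. C9 is a methylene end, and C1 carries a methyl group and a ring with two oxygen atoms, joined through the ring carbon that lies between those oxygens. That ring stays as drawn and holds none of the changing bonds.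

Each of the two new bonds joins an end of the three-atom unit C5, N4, O2 to an end of the alkene: C5 goes to C9, O2 to C1. The product has a new five-membered ring. Going round it, O2 is bonded to N4, N4 to C5, C5 to C9, C9 to C1 and C1 back to O2. C5 keeps its methyl group and its hydrogen, N4 keeps its methyl group, and C1 keeps its methyl group and the ring with two oxygens. The formal charges on N4 and O2 are gone as drawn. The transition state on this path is the endo one, with the methyl group on C1 as the reference group.

Energies and bond orders come in from here on. Unless something else is named, barriers are counted from the complex of the two partners and given in electronic energy, in the gas phase, at B3LYP-D3(BJ)/def2-SVP. By bond order is meant the Wiberg bond order in the IAO basis, by charge the IAO charge. The path runs in one stage.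

Along the path, the atoms to watch are the ones that carry the new bonds. For C5 with C9 and O2 with C1, once 26% of the stretch of the path in which the bonds change lies behind, the electronic energy at B3LYP-D3(BJ)/def2-SVP in the gas phase has come to 14.1 kcal/mol above the complex of the two partners; C5-C9 measures 2.46 Å (bond order 0.15), O2-C1 measures 2.33 Å (0.13).

Where does the transition state lie? 48% of the stretch of the path in which the bonds change lies before the transition state.

How high does the path stand there? The climb comes out as a barrier of 18.6 kcal/mol at B3LYP-D3(BJ)/def2-SVP in the gas phase, in electronic energy, above the complex of the two partners. Beside it stands a barrier of 21.8 kcal/mol at ωB97M-V/def2-TZVP//B3LYP-D3(BJ)/def2-SVP in the gas phase, in electronic energy, above the complex of the two partners.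

How far have the bond changes come at that saddle point? Judged by how far the bond changes have come at the transition state, 38% on average (under 40% early, over 60% late), the transition state is early; the per cent of the stretch says where it lies on the way, which is another measure.

Back at C5 with C9 and O2 with C1, once 49% of the stretch of the path in which the bonds change lies behind, the electronic energy at B3LYP-D3(BJ)/def2-SVP in the gas phase has come to 18.6 kcal/mol above the complex of the two partners; C5-C9 measures 2.15 Å (bond order 0.43), O2-C1 measures 2.11 Å (0.34). The path goes on beyond the point at 49% of that stretch: the energy there is still 37.9 kcal/mol above the minimum at the product end of the path. The calculation gives a -19.3 kcal/mol reaction energy at B3LYP-D3(BJ)/def2-SVP in the gas phase, in electronic energy, between the minima at the two ends of the path.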